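Here is the problem as it is set. We have the step `N#[C:6][NH:1]C[CH:9]=[O:8]>>N#[C:6][O:8][CH:9]1C[NH:1]1`, one molecule on each side. On the convention: what follows is electronic energy at B3LYP-D3/TZVP in the gas phase wherever nothing else is named, with each barrier counted from the reactant as the data set optimised it on its own. The saddle point and the energies, at B3LYP-D3/TZVP, come from the RGD1 data set, which assigned the saddle point to this reaction with a trained classifier and reports no path followed from it at a DFT level; ours, on the data set's geometries, are the bond orders and charges, at B3LYP-D3(BJ)/def2-SVP. We are asked how high the barrier is, and what the distances N1-C9, C6-O8 and N1-C6 are at the transition state.

Let us read the structures. In the reactant, N1 carries the cyano carbon C6 and a methylene group, and that methylene group carries the aldehyde carbon C9 with its oxygen O8. In the product, N1, the methylene carbon and C9 make a three-membered ring, and the cyano group sits on O8. So N1-C9 forms, C6-O8 forms, N1-C6 breaks, and C9-O8 drops to a single bond. The four reacting atoms N1, C6, O8 and C9 make a four-membered ring at the saddle point. The cyano group changes its place from nitrogen to oxygen while the nitrogen takes the carbonyl carbon.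

What would one expect from the drawing alone? The forecaster reasoned, mistakenly, that a cyano carbon has no good orbital for bridging two heteroatoms at once (in fact a nitrile π* orbital can accept one while the other stays bound), and inferred that the nitrogen-carbon bond would have to stretch before the oxygen could take hold. It reasoned that the cyano group pulls electron density away from the nitrogen, so that the nitrogen would be a poor nucleophile toward the carbonyl carbon. The forecaster thought that the small ring would add its own cost and that nothing would stabilise the charge separation in the gas phase. The forecaster concluded that the transfer of the cyano group would be further along than ring closure, with the distance from oxygen to the cyano carbon expected to be partly closed and the ring-closing distance expected to remain long.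

Now the geometry of the saddle point. The calculation gives lengths of 1.51 Å for N1-C9 and 1.62 Å for C6-O8 and 1.55 Å for N1-C6 at the transition state. On the ring-closing distance: the forecast of 2.05 Å for N1-C9 came out 0.54 Å too long. On the contact of oxygen and the cyano carbon: the forecast of 1.85 Å for C6-O8 came out 0.23 Å too long.

How far has each bond come? A word on the measures: charges are IAO charges and bond orders are Wiberg bond orders in the IAO basis, at B3LYP-D3(BJ)/def2-SVP on the data set's geometries. For the ring closure, N1-C9 has made 80% of its change in bond order at the transition state, and for the bond to oxygen, C6-O8 has made 53% of its change in bond order. For the bond that breaks, N1-C6 has made 38% of its change in bond order. By this measure C6-O8 is ahead of N1-C6, so the guess that the nitrogen-carbon bond would have to give way first did not hold. On the two forming bonds: N1-C9 is further along than C6-O8 at the transition state. The guess that the transfer of the cyano group would be further along than ring closure did not hold. The carbonyl bond belongs to the same picture, and the calculation shows C9-O8 with a bond order of 1.08 at the transition state. As for the position of the saddle point, this is a central transition state.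

Then the height. The calculation gives an 81.9 kcal/mol barrier in electronic energy at B3LYP-D3/TZVP in the gas phase (above the reactant as the data set optimised it on its own). On the barrier: the blind forecast of 48.0 kcal/mol for the barrier in electronic energy at B3LYP-D3/TZVP in the gas phase (above the reactant as the data set optimised it on its own) came out 33.9 kcal/mol too low. For the two sides against each other, we find a reaction energy in electronic energy at B3LYP-D3/TZVP in the gas phase (between the molecules of the two sides, each as the data set optimised it on its own) that comes to 34.9 kcal/mol. For the way back, the calculation gives a reverse barrier in electronic energy at B3LYP-D3/TZVP in the gas phase (above the product as the data set optimised it on its own) that comes to 47.0 kcal/mol.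

In short: a barrier of 81.9 kcal/mol in electronic energy at B3LYP-D3/TZVP in the gas phase (above the reactant as the data set optimised it on its own); N1-C9 at 1.51 Å and C6-O8 at 1.62 Å and N1-C6 at 1.55 Å at the transition state.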